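Note to self, the step in question: `Clc1ccccc1[C:9]#[N+:5][O-:1].COC[C:8]#[CH:4]>>COC[c:8]1[c:9](-c2ccccc2Cl)[n:5][o:1][cH:4]1`.

The forecaster reasoned that C9 and O1 would add across the triple bond in one kinetic event. As drawn, from left to right, this step is a 1,3-dipolar cycloaddition of a nitrile oxide to an alkyne. Partner A is `[O-:1][N+:5]#[C:9]c1ccccc1Cl`, which bears O1, N5 and C9, and partner B is `[CH:4]#[C:8]COC`, which bears C4 and C8.

Reading the drawing: N5 carries the positive formal charge and O1 the negative one. C9 is triply bonded to N5 and holds the chlorophenyl ring. On the other molecule, C8 holds the methoxymethyl group and C4 holds the terminal hydrogen. The two new bonds are C9-C8 and O1-C4, and they close a ring of O1, N5, C9, C8 and C4.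

Now the reasoning on the barrier. The forecaster reasoned that joining C9 to the more substituted carbon C8 would cost energy. The chlorophenyl ring was thought to give the dipole some conjugative stabilisation. The forecaster assumed that the twist of that ring would limit this gain. The forecaster judged the methoxymethyl group to be a weak perturbation on the alkyne. Bringing two molecules together should add an entropic penalty to the free energy. The forecaster concluded that these terms would fix its single figure for the barrier.

Next, the geometry. The forecaster expected C9-C8 to be the shorter of the two forming distances since the carbon end of the dipole should be the better bonding site and the carbon-carbon bond the stronger one. Both distances were expected to stay clear of the final bond lengths. The forecaster pictured an alkyne that had bent yet kept much of its character. The extra cost of the pairing should push the transition state slightly later, and the forecaster concluded that it would be central.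

On to the calculation, beginning with the carbon end. The optimised saddle point has a C9-C8 distance of 2.28 Å at the transition state. The forecast of 2.22 Å for C9-C8 turned out 0.06 Å too short, which counts as a hit. At the oxygen end, the structure shows an O1-C4 distance of 2.23 Å. The forecast of 2.33 Å for O1-C4 turned out 0.10 Å too long, which counts as a hit. For comparison, the path finishes with a C9-C8 distance of 1.44 Å at the product end of the path and an O1-C4 distance of 1.34 Å. Along the way, the path has a single stage.

How far have the bonds come? By bond order is meant the Wiberg bond order in the IAO basis, by charge the IAO charge, at B3LYP-D3(BJ)/def2-SVP. The saddle point carries C9-C8 with a bond order of 0.25 at the transition state and O1-C4 with a bond order of 0.23. The bonds inside the two partners stand at N5-O1 with a bond order of 1.42, C9-N5 with a bond order of 2.09 and C8-C4 with a bond order of 2.59. The two forming bonds have made 20% of their change in bond order on average, and the calculation adds a synchronicity of 0.97 at the transition state. Now the look of the saddle point: the blind forecast that the transition state would be central does not hold: the transition state is early.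

Next, the atoms at the reacting ends. Oxygen shows O1 with a charge of -0.36 e at the reactant end of the path and O1 with a charge of -0.29 e at the transition state. The terminal carbon shows C4 with a charge of -0.21 e at the reactant end of the path and C4 with a charge of -0.17 e at the transition state. Over whole molecules, the saddle point has a net charge of 0.01 e on partner A at the transition state and a net charge of -0.01 e on partner B at the transition state. On the orbital side, the gap from the HOMO of partner A to the LUMO of partner B at B3LYP-D3(BJ)/def2-SVP, 7.2 eV, is larger than the gap from the HOMO of partner B to the LUMO of partner A at B3LYP-D3(BJ)/def2-SVP, 5.6 eV.

Energies come last in these notes. The level is ωB97M-V/def2-TZVP//B3LYP-D3(BJ)/def2-SVP in the gas phase, the energies are given in free energy (harmonic, 1 atm) and a barrier is counted from the separated molecules, unless something else is named. Start with the cost of reshaping the two molecules: the electronic distortion energy of partner B at B3LYP-D3(BJ)/def2-SVP in the gas phase, 7.9 kcal/mol, is smaller than that of partner A, 18.3 kcal/mol. The 18.3 kcal/mol of electronic energy to distort partner A, the 7.9 kcal/mol of electronic energy to distort partner B and the electronic interaction energy of -17.9 kcal/mol between them add up to the barrier of 8.3 kcal/mol in electronic energy above the separated molecules at B3LYP-D3(BJ)/def2-SVP in the gas phase. For the step as a whole, the calculation has a -64.7 kcal/mol reaction energy between the separate, relaxed molecules of the two sides, in free energy (harmonic, 1 atm) at ωB97M-V/def2-TZVP//B3LYP-D3(BJ)/def2-SVP in the gas phase.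

How high, then, is the climb? Keeping the structures of the saddle point and of the minima on both sides as B3LYP-D3(BJ)/def2-SVP gave them, the barrier in free energy (harmonic, 1 atm) above the separated molecules in the gas phase is 22.2 kcal/mol at B3LYP-D3(BJ)/def2-SVP, 26.6 kcal/mol at M06-2X/6-31G(d), 22.9 kcal/mol at PBE0-D3(BJ)/def2-SVP, 28.3 kcal/mol at ωB97X-D/6-311+G(d,p) and 27.3 kcal/mol at ωB97M-V/def2-TZVP. The blind forecast of 24.0 kcal/mol for the barrier in free energy (harmonic, 1 atm) above the separated molecules at ωB97M-V/def2-TZVP//B3LYP-D3(BJ)/def2-SVP in the gas phase turned out 3.3 kcal/mol too low.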